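Start with what is drawn: `O=[C:3]1[CH2:7][C:6](c2cc(F)cc(F)c2)=[C:2](Cl)[CH2:1][O:4]1>>O=[C:3]=[O:4].Fc1cc(F)cc([C:6](=[CH2:7])[C:2](Cl)=[CH2:1])c1`. The reactant is a six-membered ring with one oxygen in it. C6 carries the difluorophenyl ring and its neighbour C2 carries the chlorine, with a double bond between them. C3 is the ester carbonyl carbon, bonded to the ring oxygen O4 and to the methylene C7. The second methylene, C1, stands between C2 and O4. The bonds C7-C3 and C1-O4 break, and C6-C2 drops to a single bond. C7-C6 and C2-C1 rise to double bonds, and O4-C3 rises to a double bond, which leaves carbon dioxide and a diene. The step drawn here, read from left to right, is a retro-hetero-Diels-Alder loss of carbon dioxide from a 3,6-dihydro-2-pyranone to a diene.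

How hard should that be? The forecaster reasoned that the transition state would have to give up part of a stable ester linkage while the new pi bonds were only part made. It expected the aryl group and the chlorine to take back some of that cost through conjugation with the forming diene. The forecaster thought carbon dioxide an extremely stable fragment. It reasoned that the step trades two single bonds for two pi bonds, and it expected a net cost in energy. The same conjugation should trim that cost.

Now for the calculation. Energies are given in electronic energy at ωB97M-V/def2-TZVP//B3LYP-D3(BJ)/def2-SVP in the gas phase, unless something else is named, and a barrier is counted from the reactant at its lowest located minimum. The saddle point stands at a barrier of 46.1 kcal/mol in electronic energy above the reactant at its lowest located minimum at ωB97M-V/def2-TZVP//B3LYP-D3(BJ)/def2-SVP in the gas phase. The blind forecast of 41.0 kcal/mol for the barrier in electronic energy above the reactant at its lowest located minimum at ωB97M-V/def2-TZVP//B3LYP-D3(BJ)/def2-SVP in the gas phase came out 5.1 kcal/mol too low.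

Zero-point motion brings a barrier of 43.6 kcal/mol in electronic energy with zero-point energy above the reactant at its lowest located minimum at ωB97M-V/def2-TZVP//B3LYP-D3(BJ)/def2-SVP in the gas phase. The next kind of energy gives a barrier of 43.6 kcal/mol in enthalpy above the reactant at its lowest located minimum at ωB97M-V/def2-TZVP//B3LYP-D3(BJ)/def2-SVP in the gas phase.

The free energy of activation is the free-energy gap between the transition state and the reactant, the quantity that enters a rate expression. Here the calculation has a barrier of 44.1 kcal/mol in free energy (harmonic, 1 atm) above the reactant at its lowest located minimum at ωB97M-V/def2-TZVP//B3LYP-D3(BJ)/def2-SVP in the gas phase. Going from electronic energy to free energy (harmonic, 1 atm) at B3LYP-D3(BJ)/def2-SVP in the gas phase lowers the barrier, counted from the reactant at its lowest located minimum, by 2.0 kcal/mol. The treatment of the low modes brings a barrier of 43.9 kcal/mol in free energy (low modes after Grimme, 1 atm) above the reactant at its lowest located minimum at ωB97M-V/def2-TZVP//B3LYP-D3(BJ)/def2-SVP in the gas phase. The change of standard state then leaves a barrier of 43.9 kcal/mol in free energy (low modes after Grimme, 1 M) above the reactant at its lowest located minimum at ωB97M-V/def2-TZVP//B3LYP-D3(BJ)/def2-SVP in the gas phase.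

Where else can the count start? The end of the path itself offers a barrier of 46.1 kcal/mol in electronic energy above the minimum at the reactant end of the path at ωB97M-V/def2-TZVP//B3LYP-D3(BJ)/def2-SVP in the gas phase.

Last comes where the step leads. The path closes with a reaction energy of -2.0 kcal/mol in electronic energy between the minima at the two ends of the path at ωB97M-V/def2-TZVP//B3LYP-D3(BJ)/def2-SVP in the gas phase. The geometry method has a reaction energy of -2.3 kcal/mol in electronic energy between the minima at the two ends of the path at B3LYP-D3(BJ)/def2-SVP in the gas phase. The free molecules show a reaction energy of 1.0 kcal/mol in electronic energy between the separate, relaxed molecules of the two sides at ωB97M-V/def2-TZVP//B3LYP-D3(BJ)/def2-SVP in the gas phase. The blind forecast of 7.0 kcal/mol for the reaction energy in electronic energy between the separate, relaxed molecules of the two sides at ωB97M-V/def2-TZVP//B3LYP-D3(BJ)/def2-SVP in the gas phase came out 6.0 kcal/mol too high.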